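The reaction `Cc1cccc([C:5]#[N+:2][S-:4])c1.CO[CH:3]=[CH2:1]>>CO[C@@H:3]1[S:4][N:2]=[C:5](c2cccc(C)c2)[CH2:1]1` has two bonds to make, C5-C1 and S4-C3. As drawn, from left to right, this step is a 1,3-dipolar cycloaddition of a nitrile sulfide to an alkene. One molecule is a nitrile sulfide: C5 is triple-bonded to N2, N2 carries the positive formal charge, and S4, bonded to N2 at the end of the chain, carries the negative one. C5 also bears a phenyl ring with a methyl group meta to the point of attachment. The other molecule is methyl vinyl ether, whose double bond C1-C3 has a methylene end at C1, while C3 bears a methoxy group and one hydrogen. C1-C3 drops to a single bond. C5-N2 is a triple bond in the nitrile sulfide and a double bond in the product, and the formal charges on N2 and S4 are absent from the product. That product is a neutral five-membered ring of S4, N2, C5, C1 and C3, with C1 as its methylene group. C3, with methoxy, hydrogen, S4 and C1 around it, is a stereocentre, drawn as one configuration. All barriers rest on electronic energies from B3LYP-D3(BJ)/def2-SVP; the geometries are those optimised in the gas phase, and a solvent model enters by single-point energies on them; barriers are heights above the separated molecules. This step has a barrier of 4.0 kcal/mol in the gas phase and one of 5.0 kcal/mol in a conductor-like polarizable continuum model of toluene; the shift with the change of medium is +1.0 kcal/mol. With 570 steps of this class counted, the same change of medium shifts the barrier by +1.4 kcal/mol in the median, and by +0.9 kcal/mol to +2.3 kcal/mol in eight of ten; this step belongs to those counted and lies within that span. If a further step of this class is in question, its barrier in the gas phase plus 1.4 kcal/mol stands for the one in the conductor-like model of toluene, in most cases within 0.9 kcal/mol (so far does the span reach from its median); the margin takes up the spread of the shift: how near a continuum model comes to a real solvent is another matter; at 0.9 kcal/mol the margin is over half of the median's 1.4 kcal/mol: the rule says which way the barrier shifts rather than how far. Taking this step as the case, 4.0 kcal/mol plus 1.4 kcal/mol is 5.4 kcal/mol, and the calculation in the conductor-like model of toluene has 5.0 kcal/mol, a distance of 0.4 kcal/mol, inside the margin; without the 1.4 kcal/mol of the rule the gap is 1.0 kcal/mol.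

How often such an estimate holds was counted on some computed cases of the class; for further cases it may hold less often.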